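What do the two paths share? They start from the same two molecules, the azide `Fc1c(F)c(F)c([N:7]=[N+:9]=[N-:2])c(F)c1F` and the alkene `C[C:8](C)=[CH:6]CC#N`. In the azide, N7 carries the pentafluorophenyl ring, N9 is the middle nitrogen of the chain and N2 is its terminal nitrogen. In the alkene, C8 carries two methyl groups, and C6 carries a hydrogen and the cyanomethyl group. Each path joins the two ends of the nitrogen chain to the two carbons of the double bond and closes a five-membered ring. Two bonds form on each path, C8-C6 drops to a single bond, and N7-N9 drops to a single bond.

The paths part over one thing: which nitrogen meets which carbon. On the path with the methyl-bearing carbon at substituted nitrogen, `Fc1c(F)c(F)c([N:7]=[N+:9]=[N-:2])c(F)c1F.C[C:8](C)=[CH:6]CC#N>>C[C:8]1(C)[N:7](c2c(F)c(F)c(F)c(F)c2F)[N:9]=[N:2][C@@H:6]1CC#N`, N7-C8 and N2-C6 form, and the ring has its two methyl groups on C8, bonded to N7. On the path with the methyl-bearing carbon at terminal nitrogen, `Fc1c(F)c(F)c([N:7]=[N+:9]=[N-:2])c(F)c1F.C[C:8](C)=[CH:6]CC#N>>C[C:8]1(C)[N:2]=[N:9][N:7](c2c(F)c(F)c(F)c(F)c2F)[C@H:6]1CC#N`, N7-C6 and N2-C8 form, and the two methyl groups stand on C8, bonded to N2.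

Three things have to be known before anything can be said of this fork. How far have the new bonds come at each transition state? How high is each barrier? And do the two transition states differ in anything besides the pairing?

Take the bonds. The measure has to be named at the outset: the bond orders are of Wiberg's kind, in the IAO basis, at B3LYP-D3(BJ)/def2-SVP. Along the path with the methyl-bearing carbon at substituted nitrogen, N7-C8 stands at 30% of its change in bond order at the transition state of the methyl-bearing carbon at substituted nitrogen path, and N2-C6 stands at 41% of its change in bond order. On the rival path, N7-C6 stands at 32% of its change in bond order at the transition state of the methyl-bearing carbon at terminal nitrogen path, and N2-C8 stands at 39% of its change in bond order.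

Shares of bond order leave the energy open. Energies come next, and here the level is ωB97M-V/def2-TZVP//B3LYP-D3(BJ)/def2-SVP in the gas phase, energies are told in electronic energy and a barrier is measured from the separated molecules, save where something else is named. How high, then, is each barrier, and how far apart do the two stand? From the methyl-bearing carbon at terminal nitrogen path to the methyl-bearing carbon at substituted nitrogen path the barrier in electronic energy above the separated molecules at ωB97M-V/def2-TZVP//B3LYP-D3(BJ)/def2-SVP in the gas phase goes down by 1.2 kcal/mol, from 17.2 kcal/mol to 16.0 kcal/mol. A computed gap supports a claim that has to be worded with care: the methyl-bearing carbon at substituted nitrogen path is favoured over the methyl-bearing carbon at terminal nitrogen path, of the paths computed.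

That leaves the third question, taken one point at a time. Where on the way from the reactants to the product do the saddle points stand? The transition state is early in both paths. Do the new bonds, as a pair, differ in how far they have come? The mean share of their change in bond order that the two forming bonds have made at the transition state of the methyl-bearing carbon at terminal nitrogen path, 35%, and that at the transition state of the methyl-bearing carbon at substituted nitrogen path, 36%, are about the same. Does the balance between the two new bonds differ? The synchronicity at the transition state of the methyl-bearing carbon at terminal nitrogen path, 0.90, is larger than that at the transition state of the methyl-bearing carbon at substituted nitrogen path, 0.84.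

The products deserve a check as well. The reaction energy in electronic energy between the separate, relaxed molecules of the two sides at ωB97M-V/def2-TZVP//B3LYP-D3(BJ)/def2-SVP in the gas phase on the methyl-bearing carbon at terminal nitrogen path, -33.8 kcal/mol, and that on the methyl-bearing carbon at substituted nitrogen path, -34.3 kcal/mol, are about the same.

A sceptic's last question concerns the method. With the method used for the geometries, what becomes of the two barriers? The barrier in electronic energy above the separated molecules at B3LYP-D3(BJ)/def2-SVP in the gas phase on the methyl-bearing carbon at substituted nitrogen path, 8.5 kcal/mol, is lower than that on the methyl-bearing carbon at terminal nitrogen path, 10.3 kcal/mol.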